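Look at the board with me, everyone. Here is the first reaction as drawn: `COC[C@H:8](C)[C:2](=O)[N:1]=[N+:7]=[N-:3]>>COC[C@H:8](C)[N:1]=[C:2]=O.[N:7]#[N:3]`. Here is the second: `C[C@H:8](C1CCCC1)[C:2](=O)[N:1]=[N+:7]=[N-:3]>>C[C@H:8](C1CCCC1)[N:1]=[C:2]=O.[N:7]#[N:3]`. What can you read off before any calculation? In both molecules, C2 is a carbonyl carbon. On one side it bears N1, the start of the azide chain, and on the other side it bears C8. C8 carries a hydrogen and a methyl group in both molecules. And what tells the two apart? Only the third group on C8, a methoxymethyl group in one and a cyclopentyl group in the other. The methoxymethyl group places an ether oxygen one carbon away from C8. The cyclopentyl group is a saturated ring of five carbons.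

Which bonds must change? C8-N1 forms, C8-C2 breaks and N1-N7 breaks. N7 and N3 leave as dinitrogen, and an isocyanate remains. So the varied group stands directly on an atom that exchanges one bond partner for another.

What would you expect from these structures? A forecaster pictured C8 with partial positive character as it bridges C2 and N1. It reasoned that anything stabilizing such a charge would lower the barrier. It thought the cyclopentyl ring would donate electron density to C8. It expected the ether oxygen to pull density away from C8 and to destabilize that charge. It concluded that the cyclopentyl member would have the lower barrier. It also guessed a size for the gap, and it reasoned that inductive effects would fall off quickly.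

Now for the energies: energies are given in electronic energy at ωB97M-V/def2-TZVP//B3LYP-D3(BJ)/def2-SVP in the gas phase, unless something else is named, and a barrier is counted from the reactant at its lowest located minimum. On the two barriers: the blind forecast that the cyclopentyl member would have the lower barrier holds: the barrier in electronic energy above the reactant at its lowest located minimum at ωB97M-V/def2-TZVP//B3LYP-D3(BJ)/def2-SVP in the gas phase for the cyclopentyl member, 25.9 kcal/mol, is lower than that for the methoxymethyl member, 27.9 kcal/mol. The blind forecast of 1.5 kcal/mol for the gap by which the cyclopentyl member would lie below the other, both barriers taken in electronic energy above the reactant at its lowest located minimum at ωB97M-V/def2-TZVP//B3LYP-D3(BJ)/def2-SVP in the gas phase, came out 0.5 kcal/mol too small, which counts as a hit. Stated as one difference, the barrier in electronic energy above the reactant at its lowest located minimum at ωB97M-V/def2-TZVP//B3LYP-D3(BJ)/def2-SVP in the gas phase of the cyclopentyl member lies 2.0 kcal/mol below that of the methoxymethyl member.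

What do the two transition states look like? You need one convention here: the bond orders are of Wiberg's kind, in the IAO basis, at B3LYP-D3(BJ)/def2-SVP. The varied group sits on C8. Take C8-N1, the new bond at that carbon. At the transition state of the methoxymethyl member, N1-N7 is further along than C8-N1, and at the transition state of the cyclopentyl member, C8-N1 is less advanced than N1-N7. And what about C8-C2, the bond that breaks at the same carbon? At the transition state of the methoxymethyl member, N1-N7 is further along than C8-C2, and at the transition state of the cyclopentyl member, C8-C2 is less advanced than N1-N7.

How do the two members compare bond by bond? The two members are about the same in the mean share of their change in bond order that the three forming and breaking bonds have made, the share of its change in bond order that C8-N1 has made, the share of its change in bond order that C8-C2 has made, the share of its change in bond order that N1-N7 has made and the synchronicity, all at the transition state. Where on the path does each saddle point stand? The transition state is early in both members. And where does each reaction end? The reaction energy in electronic energy between the separate, relaxed molecules of the two sides at ωB97M-V/def2-TZVP//B3LYP-D3(BJ)/def2-SVP in the gas phase for the methoxymethyl member, -55.1 kcal/mol, and that for the cyclopentyl member, -54.6 kcal/mol, are about the same. One last pair of barriers for you to hold beside the first: the barrier in electronic energy above the reactant at its lowest located minimum at B3LYP-D3(BJ)/def2-SVP in the gas phase for the methoxymethyl member, 35.7 kcal/mol, is higher than that for the cyclopentyl member, 33.6 kcal/mol.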